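In `C/[C:2](C1OCCO1)=[S+:7]\[O-:6]`, C2 carries a methyl group and a dioxolane ring, attached through the ring carbon that stands between the two ring oxygens. C2 is doubly bonded to S7, and S7 carries O6; S7 is drawn with a positive formal charge and O6 with a negative one. O6 is terminal, and S7 bears no group beyond C2 and O6. In `C[CH:4]=[CH2:9]`, the double bond joins C4 and C9: C4 carries a methyl group and one hydrogen, while C9 is a methylene end with two hydrogens. The product is drawn as `C[C@@:2]1(C2OCCO2)[S:7][O:6][CH2:9][C@H:4]1C`.

The step drawn here, read from left to right, is a 1,3-dipolar cycloaddition of a sulfine (a thiocarbonyl oxide) to an alkene.

Comparing the two sides of the arrow shows what the step does to these atoms. C2-C4 forms, joining the carbon that bears the methyl group and the dioxolane ring to the alkene carbon that bears the other methyl group. O6-C9 forms, joining the terminal oxygen to the methylene end. C2-S7 drops to a single bond, and C4-C9 drops to a single bond. S7 and O6 remain joined to each other, and the formal charges drawn on them are absent from the product.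

The two new bonds close a five-membered ring made up of C2, S7, O6, C9 and C4, in which sulfur and oxygen are neighbours and three carbons complete the ring. C2 keeps its methyl group and its dioxolane ring, and it is now bonded to four different groups. C4 keeps its methyl group and its hydrogen, and the product is drawn with a defined configuration at both of these carbons. The two methyl groups therefore end on adjacent ring carbons. The dioxolane ring itself takes part in none of the bond changes.

These drawings give the two ends of the step and nothing between them. They leave open how far C2-C4 and O6-C9 have come when the path crosses its saddle point. At that saddle point the reacting atoms form a ring of five atoms, of the exo form.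

Energies are electronic, at B3LYP-D3(BJ)/def2-SVP in the gas phase, counted from the complex of the two partners; how far a bond has come means the share made of its change in Wiberg bond order between the path's two ends. 22.2 kcal/mol up to the saddle point, -32.1 kcal/mol from end to end of the path. The saddle point in numbers: C2-C4 2.25 Å (bond order 0.38) and O6-C9 2.16 Å (bond order 0.35). On the mean the two forming bonds have come 37% of their way at the saddle point; the 299 steps of its class computed alike show a median of 37%, eight of ten between 33% and 39%: this step lies inside that span. Cut in two at their median reaction energy, -30.6 kcal/mol, these steps part so: the more downhill half has its saddle points at a median of 36%, the other half at 38%: in this class the bonds have come less far at the saddle points of the more downhill steps; this step is of the more downhill half. Beside two other classes computed alike, from the most downhill on, each with its median reaction energy and the median of how far the bonds have come at its saddle points: 166 steps of the kind a 1,3-dipolar cycloaddition of a nitrile ylide to an alkene: -61.9 kcal/mol, 23%; this step's own class, 299 steps: -30.6 kcal/mol, 37%; 408 steps of the kind a cheletropic loss of sulfur dioxide from a 3-sulfolene to a diene: +1.1 kcal/mol, 54%. On a next step of this step's class allow for 4 points to either side of the class's median: eight of ten or more of its steps lie within that; less far the more downhill that next step is. Oxidised sulfur needs a larger basis than def2-SVP. On the same geometries the more reliable ωB97M-V/def2-TZVP gives this step a barrier of 31.1 kcal/mol and a reaction energy of -27.1 kcal/mol. At ωB97M-V/def2-TZVP the median reaction energy for this step's class would be about -27 kcal/mol in place of -30.6 kcal/mol. At ωB97M-V/def2-TZVP the median reaction energy for the 1,3-dipolar cycloaddition of a nitrile ylide to an alkene would be about -70 kcal/mol in place of -61.9 kcal/mol. At ωB97M-V/def2-TZVP the median reaction energy for the cheletropic loss of sulfur dioxide from a 3-sulfolene to a diene would be about +14 kcal/mol in place of +1.1 kcal/mol.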